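The reactant `C[c:6]1[cH:7][cH:3][n:2]([CH3:1])[n:5]1` is a five-membered ring of two adjacent nitrogen atoms and three carbon atoms. N2 carries the methyl group whose carbon is C1. On one side N2 is bonded to N5, on the other to C3, a ring carbon that bears one hydrogen. C3 is joined to C7, which also bears one hydrogen, and C7 is joined to C6, which carries the second methyl group and closes the ring to N5. In the product `C[C:6]1=[CH:7][C@@H:3]([CH3:1])[N:2]=[N:5]1` the methyl group stands on C3, which now holds four single bonds: to C1, to its hydrogen, to N2 and to C7.

Two bonds must change for this. C1-N2 breaks and C1-C3 forms, so the methyl carbon moves from one ring atom to its neighbour. C1, N2 and C3 make up a ring of three atoms at the transition state. The drawn double bonds move as well: N2-N5 rises to a double bond, C3-C7 drops to a single bond, C7-C6 rises to a double bond, and C6-N5 drops to a single bond.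

The forecaster reasoned that the migrating methyl carbon would have to bridge the two ring atoms. It reasoned that a methyl group would offer no lone pair and no pi system to support such a bridge, so the passage should be costly. The forecaster judged that the product should lie above the reactant in energy because the cyclic delocalization of the reactant would be given up. From this the forecaster concluded that the transition state would be late. The forecaster reasoned that the two bond changes would be coupled in a single migration, so it expected them to change together and the path to run in one stage. The barrier was expected to exceed the energy difference between product and reactant.

Two conventions are needed for following the path. For the energies, unless something else is named, an energy here is an electronic energy at B3LYP-D3(BJ)/def2-SVP in the gas phase, and a barrier is counted from the minimum at the reactant end of the path. For the bonds, bond orders are Wiberg bond orders in the IAO basis and charges are IAO charges.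

At the reactant end of the bond-changing stretch the thing to look at is how the methyl carbon stands between its old partner and its new one: 2% into the stretch of the path in which the bonds change, the electronic energy at B3LYP-D3(BJ)/def2-SVP in the gas phase stands at 38.5 kcal/mol above the minimum at the reactant end of the path; C1-C3 is 2.20 Å long (bond order 0.04), C1-N2 is 1.55 Å long (0.92). What is the height of the top of the path? The calculation gives a 69.8 kcal/mol barrier in electronic energy above the minimum at the reactant end of the path at B3LYP-D3(BJ)/def2-SVP in the gas phase. On the same geometries it gives a 65.6 kcal/mol barrier in electronic energy above the minimum at the reactant end of the path at ωB97M-V/def2-TZVP//B3LYP-D3(BJ)/def2-SVP in the gas phase. On the height, the blind forecast of 62.0 kcal/mol for the barrier in electronic energy above the minimum at the reactant end of the path at B3LYP-D3(BJ)/def2-SVP in the gas phase came out 7.8 kcal/mol too low. Where does this top lie within the stretch? As the calculation places it, the transition state lies at 50% of the stretch of the path in which the bonds change. On the position, the blind forecast that the transition state would be late does not hold: judged by how far the bond changes have come, the transition state is central.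

The next thing to look at is the same pair of distances at the product end of the stretch, together with the energy that remains there: 97% into the stretch of the path in which the bonds change, the electronic energy at B3LYP-D3(BJ)/def2-SVP in the gas phase stands at 41.5 kcal/mol above the minimum at the reactant end of the path; C1-C3 is 1.61 Å long (bond order 0.92), C1-N2 is 2.17 Å long (0.06).

Two questions remain about how the methyl carbon is handed over. On the sequence of the two bonds, the blind forecast that the two bonds would change together along the path is left without a verdict here. On the course of the path as a whole, the forecast that the path would run in one stage holds: along the path the bonds change in one stage.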